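Let us start with what is drawn on the board. The reactant is `[H]/N=C(/C)[NH:1]/[N:9]=[N:7]\[H]`. N1 carries one hydrogen and sits between two things: on one side the amidine carbon, which bears a methyl group and an imine nitrogen with its own hydrogen, and on the other side N9. N9 is doubly bonded to N7, and N7 is the chain's end, with one hydrogen on it. So we have three nitrogens in a row, N1, N9, N7.

The product is `[H]/N=C(/C)[N@H+:1]1[NH:7][N-:9]1`. The three nitrogens now make a three-membered ring. N1 keeps its hydrogen and its amidine carbon and is drawn with a positive charge; N9 is drawn with a negative charge and has no hydrogen. In bond terms, N1-N7 forms. The N9-N7 bond drops to a single bond. No bond breaks.

What would one say with only these drawings in hand? The forecaster pictured the lone pair of N1 attacking N7, with the pair of the double bond pushed onto N9. It reasoned that a small ring of three nitrogens with their lone pairs pressed close should be costly. It argued that separated charges with no surrounding medium to steady them would add to the cost, and that N1 would give up its conjugation with the amidine group. In the forecaster's view N7 would be a poor target for a nucleophile. On the barrier it guessed a figure that it thought suited such a closure. The forecaster expected a transition state that looks like the charged ring, that is, a late one. It expected one continuous motion of closing, with no plateau on the way.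

Now we walk the path. Two conventions before any number. For the energies, what follows is electronic energy at B3LYP-D3(BJ)/def2-SVP in the gas phase wherever nothing else is named, with each barrier counted from the minimum at the reactant end of the path. For the bonds, by bond order is meant the Wiberg bond order in the IAO basis, by charge the IAO charge.

We watch the gap between N1 and N7, the two ends of the chain. 31% into the stretch of the path in which the bonds change, the electronic energy at B3LYP-D3(BJ)/def2-SVP in the gas phase stands at 81.7 kcal/mol above the minimum at the reactant end of the path; N1-N7 is 1.79 Å long (bond order 0.42).

Next we look for the top of the profile and ask how long the new bond is there. 60% into that stretch the energy stands at 87.0 kcal/mol; N1-N7 is 1.68 Å long (bond order 0.68). On the map of the path, the transition state lies at 60% of the stretch of the path in which the bonds change.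

How high is the climb, then? The path's own level yields a barrier of 87.0 kcal/mol in electronic energy above the minimum at the reactant end of the path at B3LYP-D3(BJ)/def2-SVP in the gas phase. A single-point energy on the same geometries leaves us with a barrier of 82.1 kcal/mol in electronic energy above the minimum at the reactant end of the path at ωB97M-V/def2-TZVP//B3LYP-D3(BJ)/def2-SVP in the gas phase.

Against that height, the blind forecast of 50.0 kcal/mol for the barrier in electronic energy above the minimum at the reactant end of the path at B3LYP-D3(BJ)/def2-SVP in the gas phase came out 37.0 kcal/mol too low. As to the place of the saddle point, the blind forecast that the transition state would be late holds: judged by how far the bond changes have come, the transition state is late. The forecast that the path would run in one stage holds: along the path the bonds change in one stage.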